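Question: for the ring closure `CC[C:8](C)=[N+:7]=[N-:2].CO[C:6]#[CH:3]>>CC[C@:8]1(C)[N:7]=[N:2][CH:3]=[C:6]1OC`, follow the two new bonds along the computed path and say where the transition state lies, how the bond changes are spread over the path, and how high the barrier is.

Answer. The reacting atoms C8, N7, N2, C3 and C6 make up a ring of five atoms at the transition state. Three of them come from `CC[C:8](C)=[N+:7]=[N-:2]`, where C8 carries an ethyl and a methyl group, N7 bears the formal positive charge and the terminal N2 the formal negative charge. The other two come from `CO[C:6]#[CH:3]`, where C6 carries the methoxy group and C3 carries a hydrogen. Two bonds form: C8-C6 is a new bond between the substituted carbon atoms, and N2-C3 is a new bond from the terminal nitrogen to the unsubstituted alkyne carbon. In the drawn structures C8-N7 drops to a single bond, and the triple bond of the alkyne is drawn as a double bond in the product `CC[C@:8]1(C)[N:7]=[N:2][CH:3]=[C:6]1OC`, whose ring holds five atoms and no formal charges. C8 becomes a carbon with four different neighbours.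

Three things are open. Where on the path does the transition state stand? Do the bond changes come in one stage or in several? How high is the barrier?

Two conventions are needed at this point. For the bonds, by bond order is meant the Wiberg bond order in the IAO basis. For the energies, what follows is electronic energy at B3LYP-D3(BJ)/def2-SVP in the gas phase wherever nothing else is named, with each barrier counted from the complex of the two partners.

The place to look at near the reactant end is the pair of gaps that the new bonds have to close. 2% into the stretch of the path in which the bonds change, the electronic energy at B3LYP-D3(BJ)/def2-SVP in the gas phase stands at 7.0 kcal/mol above the complex of the two partners; C8-C6 is 2.56 Å long (bond order 0.07), N2-C3 is 2.70 Å long (0.05).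

Next comes the position of the saddle point. In the calculation, the transition state comes at 27% of the stretch of the path in which the bonds change, and judged by how far the bond changes have come, the transition state is early.

The energy at the top is the next quantity to ask about. The computed path has an 11.9 kcal/mol barrier in electronic energy above the complex of the two partners at B3LYP-D3(BJ)/def2-SVP in the gas phase. A single-point energy on the same geometry yields a 13.3 kcal/mol barrier in electronic energy above the complex of the two partners at ωB97M-V/def2-TZVP//B3LYP-D3(BJ)/def2-SVP in the gas phase.

How far along the stretch does each new bond reach the midpoint of its change? For the carbon-carbon bond, C8-C6 is half changed at 41% of the stretch of the path in which the bonds change. For the nitrogen-carbon bond, N2-C3 is half changed at 54% of that stretch.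

As for the spread of the bond changes, along the path the bonds change in one stage.

What remains is the product side, and the things to inspect there are again the two new bonds of the ring and the energy. 77% into the stretch of the path in which the bonds change, the electronic energy at B3LYP-D3(BJ)/def2-SVP in the gas phase stands at 28.2 kcal/mol below the complex of the two partners; C8-C6 is 1.63 Å long (bond order 0.89), N2-C3 is 1.89 Å long (0.80).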